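Let's start with what you can read off the drawing. Here is the fluoro member: `C/[CH:5]=[CH:8]/[CH:3]=[CH:2]/Cl.FC[CH:7]=[O:9]>>C[C@H:5]1[CH:8]=[CH:3][C@@H:2](Cl)[C@H:7](CF)[O:9]1`. On the left stands the diene `C/[CH:5]=[CH:8]/[CH:3]=[CH:2]/Cl`: C2 carries the chlorine, C5 carries the methyl group, and C3 and C8 lie between them. Beside it stands the aldehyde `[O:9]=[CH:7]CF`, with C7 as the carbonyl carbon and O9 as its oxygen. Which bonds must form? C2-C7 and C5-O9, and a six-membered ring closes. C3-C8 rises to a double bond, and C2-C3, C5-C8 and C7-O9 drop to single bonds.

Now the one change. In the second member the aldehyde is `[O:9]=[CH:7]Cc1c(F)c(F)c(F)c(F)c1F`. Where does the change sit? C7 is bonded to one further carbon. That neighbouring carbon carries a single fluorine in the fluoro member and a pentafluorophenyl ring in the other. The changed group therefore stands next to an atom that gains a bond, and the diene is the same in both. Both members run on the exo path.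

What would you expect from these structures alone? The forecaster reasoned that the fluorine would pull density out of the carbonyl very effectively. It expected this pull to make C7 a better partner for the diene terminus C2. The pentafluorophenyl ring should withdraw strongly too, but the forecaster mistakenly placed it one bond further from the carbonyl, though it sits on the same carbon as the fluorine it replaces, and argued that this supposed distance would weaken its pull on C7. Its size should add some cost in the forming ring. The forecaster expected the fluoro member to have the lower barrier, and it guessed a figure for the gap.

Unless something else is named, barriers are counted from the separated molecules and given in electronic energy, in the gas phase, at ωB97M-V/def2-TZVP//B3LYP-D3(BJ)/def2-SVP. The blind forecast that the fluoro member would have the lower barrier holds: the barrier in electronic energy above the separated molecules at ωB97M-V/def2-TZVP//B3LYP-D3(BJ)/def2-SVP in the gas phase for the fluoro member, 21.0 kcal/mol, is lower than that for the pentafluorophenyl member, 23.5 kcal/mol. As for the size of the gap, the blind forecast of 1.5 kcal/mol for the gap by which the fluoro member would lie below the other, both barriers taken in electronic energy above the separated molecules at ωB97M-V/def2-TZVP//B3LYP-D3(BJ)/def2-SVP in the gas phase, came out 1.0 kcal/mol too small, which counts as a hit. Go from the fluoro member to the pentafluorophenyl member, and the barrier in electronic energy above the separated molecules at ωB97M-V/def2-TZVP//B3LYP-D3(BJ)/def2-SVP in the gas phase of the pentafluorophenyl member lies 2.5 kcal/mol above that of the fluoro member.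

Now open each transition state and look for yourself. The bond to ask about is C2-C7, which ends at C7 beside the changed group. Then comes C5-O9, at the other end of the ring. The bond orders are of Wiberg's kind, in the IAO basis, at B3LYP-D3(BJ)/def2-SVP. How far has each of these bonds come in the two members? The two members are about the same in the mean share of their change in bond order that the two forming bonds have made, the share of its change in bond order that C2-C7 has made, the share of its change in bond order that C5-O9 has made and the synchronicity, all at the transition state. Where does each saddle point stand on the path? The transition state is central in both members. And where does the step end? The reaction energy in electronic energy between the separate, relaxed molecules of the two sides at ωB97M-V/def2-TZVP//B3LYP-D3(BJ)/def2-SVP in the gas phase for the fluoro member, -30.7 kcal/mol, and that for the pentafluorophenyl member, -30.2 kcal/mol, are about the same. Finally, here is another pair of barriers for you to set beside the first: the barrier in electronic energy above the separated molecules at B3LYP-D3(BJ)/def2-SVP in the gas phase for the fluoro member, 14.1 kcal/mol, is lower than that for the pentafluorophenyl member, 16.6 kcal/mol.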